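`Cl[B:2](Cl)[CH2:4]/[CH:7]=[CH:3]/c1ccco1>>Cl[B:2](Cl)[C@@H:3](c1ccco1)[CH:7]=[CH2:4]`

`C[Si](C)(C)/[CH:3]=[CH:7]/[CH2:4][B:2](Cl)Cl>>C[Si](C)(C)[C@H:3]([CH:7]=[CH2:4])[B:2](Cl)Cl`

The two reactions shown share their class: either one, taken from left to right as drawn, is a 1,3-borotropic shift of an allylboron compound.

The 2-furyl member and the trimethylsilyl member are built on the same working parts: a boron atom, B2, carrying two chlorines, and a chain of three carbons, C4, C7 and C3. On the left-hand side of each reaction, B2 is attached to the methylene carbon C4, and the chain has its double bond between C7 and C3. On the right-hand side, B2 is attached to C3, and C4 is the methylene end of a vinyl group. Reading across, the B2-C3 bond forms, the B2-C4 bond breaks, C4-C7 rises to a double bond, and C7-C3 drops to a single bond. One group is changed: the 2-furyl member has a furan ring on C3, attached through a ring carbon, and the trimethylsilyl member has a silicon atom bearing three methyl groups there. That group is bonded directly to C3, an atom whose bonds change, on both sides. On the left-hand side it stands at the end of the chain opposite B2; on the right-hand side it shares C3 with B2, C7 and a hydrogen.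

A difference of 1.0 kcal/mol or less is too close to call; above that, the lower reaction energy is the more negative or less positive one; the structures of reactants and products were optimised once, at B3LYP-D3(BJ)/def2-SVP, and both levels use them; one definition serves both members: right-hand side less left-hand side, taken between the reactant and the product, each at its lowest located minimum; the four reaction energies are electronic energies, computed for the gas phase.

The 2-furyl member's reaction energy at B3LYP/def2-SVP amounts to 10.5 kcal/mol, the trimethylsilyl member's to -1.5 kcal/mol; the difference comes to 12.0 kcal/mol, and the lower value belongs to the trimethylsilyl member.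

Taken at B3LYP-D3(BJ)/def2-SVP, the reaction energy is 8.8 kcal/mol in the 2-furyl member's case and -5.6 kcal/mol in the trimethylsilyl member's; the difference comes to 14.4 kcal/mol, and the lower value belongs to the trimethylsilyl member.

Run the trimethylsilyl member's reaction forwards and the 2-furyl member's backwards, on paper: the energy of that exchange is the trimethylsilyl member's reaction energy less the 2-furyl member's.

On going from B3LYP/def2-SVP to B3LYP-D3(BJ)/def2-SVP the reaction energy of the 2-furyl member shifts by -1.7 kcal/mol, the one of the trimethylsilyl member by -4.1 kcal/mol; the difference between the two changes by 2.4 kcal/mol, from -12.0 kcal/mol to -14.4 kcal/mol.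

From 90 reactions of this class 89 pairs were formed and counted: 1.5 kcal/mol is the median size of a difference's change, 2.2 kcal/mol that of a reaction energy's shift; in eight pairs out of ten the change is 2.3 kcal/mol or less; a lower member can be named at B3LYP/def2-SVP in 69 pairs: at B3LYP-D3(BJ)/def2-SVP the same member is lower in 67, the other in none, and the call is too close in 2; this pair was itself counted.

For a pair of the class that was not counted, the difference at B3LYP/def2-SVP serves as the estimate at B3LYP-D3(BJ)/def2-SVP, to within 2.3 kcal/mol eight times out of ten; in 67 of the 69 ranked pairs the lower member stays the same; one reaction energy alone shifts by 2.2 kcal/mol in the median, more than the 1.5 kcal/mol of a difference but short of double; the counts compare one setting with the other and give no verdict on either level.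

In this pair the difference changes by 2.4 kcal/mol, outside the rule's 2.3 kcal/mol; the ranking is the same both times: the trimethylsilyl member lies lower at B3LYP/def2-SVP and at B3LYP-D3(BJ)/def2-SVP.

How often such an estimate holds was counted on some computed cases of the class; for further cases it may hold less often.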